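`C[S:3]C.Fc1c(F)c(F)c([C:2](=[O:5])[O:9][OH:7])c(F)c1F`

Two methyl groups sit on the sulfur S3, and a pentafluorophenyl ring sits on the carbonyl carbon C2, in the reaction `C[S:3]C.Fc1c(F)c(F)c([C:2](=[O:5])[O:9][OH:7])c(F)c1F>>C[S:3](C)=[O:7].Fc1c(F)c(F)c([C:2]([OH:5])=[O:9])c(F)c1F`. The step drawn here, read from left to right, is an oxidation of a sulfide or thiophene at sulfur by a peracid.

Take the two molecules on the left in turn. Dimethyl sulfide has S3 between its two methyl carbons, with nothing else on the sulfur and no formal charge. The other partner is pentafluoroperbenzoic acid. Its six-membered carbon ring carries five fluorines, and the ring carbon that bears C2 has a fluorine-bearing carbon on each side. C2 holds a double bond to O5 and a single bond to O9. O9 is joined to O7, and O7 carries the hydrogen H7. The chain from the carbonyl carbon therefore runs C2, O9, O7, H7, with O5 as a separate oxygen on C2. The methyl groups and the ring keep all their bonds from left to right.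

Six bonds change between the two sides. Follow O7 across: S3-O7 forms and O7-O9 breaks, so this oxygen passes from the peracid to the sulfur. O7-H7 breaks too, and H7 goes to the carbonyl oxygen, where H7-O5 forms. In what becomes pentafluorobenzoic acid, O9-C2 rises to a double bond and C2-O5 drops to a single bond. The sulfur product is dimethyl sulfoxide, in which S3 now bears two methyl groups and O7.

The geometries come from B3LYP-D3(BJ)/def2-SVP; the barriers, electronic energies in the gas phase, count from the complex of the two partners. From the separated molecules this step's barrier at B3LYP-D3(BJ)/def2-SVP reads 0.5 kcal/mol; they first bind to a complex 10.3 kcal/mol below them, and from that complex the barriers here are counted. The depth of the complex is no sharp number here: in a double-zeta basis close partners borrow each other's basis functions, and that lowers both the complex and the transition state by a few kcal/mol against the separated molecules. At B3LYP-D3(BJ)/def2-SVP this step's barrier is 10.8 kcal/mol, at ωB97M-V/def2-TZVP 16.8 kcal/mol: a move by +6.0 kcal/mol. The 75 steps of its class computed alike show +6.7 kcal/mol in the median for that change, eight of ten between +6.0 kcal/mol and +8.0 kcal/mol: this step lies at the lower edge of that span. For a next step of this class computed alike: add the class's median to the barrier at B3LYP-D3(BJ)/def2-SVP and allow for 1.3 kcal/mol: in eight of ten or more of these steps the sum lay that near the barrier at ωB97M-V/def2-TZVP. On this step itself 10.8 kcal/mol with the median added gives 17.5 kcal/mol, 0.7 kcal/mol from the 16.8 kcal/mol at ωB97M-V/def2-TZVP: within that allowance; with nothing added the two barriers lie 6.0 kcal/mol apart; this step is itself among the 75 steps counted.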